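`CC[S@@:6]([CH2:2][CH3:4])=[N:7]C(=O)c1ccc(Br)cc1`

Start with what sits at the reacting atoms. S6 carries two ethyl groups and is double-bonded to N7, and N7 carries a benzoyl group with a bromine para to the carbonyl. The labels fall on one of the two ethyl groups: C2 is its methylene, bound to S6, and C4 is its methyl carbon, with H4 as one of its three hydrogens. Apart from the sulfur on C2, these two carbons carry only hydrogens and each other. No formal charge is drawn on any atom on either side. Left to right, the whole thing is drawn as `CC[S@@:6]([CH2:2][CH3:4])=[N:7]C(=O)c1ccc(Br)cc1>>[CH2:4]=[CH2:2].CC[S:6][NH:7]C(=O)c1ccc(Br)cc1`. As drawn, from left to right, this step is a syn elimination of a sulfilimine over five centres, the nitrogen taking the beta hydrogen, giving an alkene and a sulfenamide. Now the bookkeeping, atom by atom. H4 passes from C4 to N7: H4-C4 breaks and H4-N7 forms. C2-S6 breaks, which takes both labelled carbons off sulfur. C4-C2 rises to a double bond, and those two carbons leave as ethene, `[CH2:4]=[CH2:2]`. The other product is `CC[S:6][NH:7]C(=O)c1ccc(Br)cc1`, where S6 is bound to an ethyl group and to N7, and N7 bears the former H4 as well as the acyl group. The sulfur-nitrogen bond is drawn double in the reactant and single in this product. Counting bonded neighbours, S6 has three on the left and two on the right, while N7 has two on the left and three on the right. Barriers are told in electronic energy, at B3LYP-D3(BJ)/def2-SVP; a barrier is counted from the reactant at its lowest located minimum; the structures are the gas-phase ones throughout, and a solvent model is laid on them in single-point calculations. This step's barrier is 25.9 kcal/mol in the gas phase and 27.7 kcal/mol in a conductor-like polarizable continuum model of toluene, a shift of +1.8 kcal/mol with the change of medium. Looking at all 75 counted steps of this class, the shifts centre on a median of +1.7 kcal/mol, with eight of ten inside +0.7 kcal/mol to +2.5 kcal/mol; this step is one of the counted; it lies within that span. Turning to a further step of this class, add 1.7 kcal/mol to its barrier in the gas phase to estimate the one in the conductor-like model of toluene; the margin on that is 1.0 kcal/mol, the span's greatest distance from the median; the margin is on the shift alone, not on how true the continuum model is; the margin of this class is larger than half of its median shift (1.0 kcal/mol against 1.7 kcal/mol): in eight of ten counted steps the barrier shifts the same way, by +0.7 kcal/mol at one end and +2.5 kcal/mol at the other. Carried out on this step, the rule gives 25.9 kcal/mol plus 1.7 kcal/mol, that is 27.6 kcal/mol, while the conductor-like model of toluene gives 27.7 kcal/mol, so that 0.1 kcal/mol lies between the two, inside the margin; without the 1.7 kcal/mol of the rule the gap is 1.8 kcal/mol. On the same geometries the more reliable ωB97M-V/def2-TZVP gives this step a gas-phase barrier of 37.1 kcal/mol.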